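`COC(=O)C[CH2:1][c:6]1[n:9][o:8][c:7](=O)[o:5]1`

One bond to make, C1-N9, and three to break, C1-C6, N9-O8 and C7-O5: that is what `COC(=O)C[CH2:1][c:6]1[n:9][o:8][c:7](=O)[o:5]1>>COC(=O)C[CH2:1][N:9]=[C:6]=[O:5].O=[C:7]=[O:8]` asks for. As drawn, from left to right, this step is a loss of carbon dioxide from a dioxazolone to an isocyanate (the Lossen type).

Drawn with its labels, the starting material is `COC(=O)C[CH2:1][c:6]1[n:9][o:8][c:7](=O)[o:5]1`. Its ring has five atoms: C6, N9, O8, C7 and O5. C6 is bonded to N9 and O5 and carries the side chain through C1. C7 is bonded to O8 and O5 and carries the ring's carbonyl oxygen. N9 and O8 are joined directly to each other. From C1 the chain runs through a second methylene group to the ester group, which is drawn alike on both sides of the reaction.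

Two molecules come out: `COC(=O)C[CH2:1][N:9]=[C:6]=[O:5]` and `O=[C:7]=[O:8]`. C7 leaves with O8 and its carbonyl oxygen as carbon dioxide. C6 keeps O5 and N9, and C1 ends up on N9 in place of C6. In the drawn products C6-O5 rises to a double bond, and O8-C7 rises to a double bond. So the ring has to come apart at two places, N9-O8 and C7-O5, and C1 has to change partners from C6 to N9.

What follows is electronic energy at B3LYP-D3(BJ)/def2-SVP in the gas phase wherever nothing else is named, with each barrier counted from the minimum at the reactant end of the path. By bond order is meant the Wiberg bond order in the IAO basis, by charge the IAO charge.

Look at the ring bonds N9-O8 and C7-O5, and at the gap between C1 and N9. 24% into the stretch of the path in which the bonds change, the electronic energy at B3LYP-D3(BJ)/def2-SVP in the gas phase stands at 32.7 kcal/mol above the minimum at the reactant end of the path; C1-N9 is 2.32 Å long (bond order 0.04), C1-C6 is 1.53 Å long (0.93), N9-O8 is 1.70 Å long (0.66), C7-O5 is 1.99 Å long (0.36).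

Where does the transition state lie? The transition state lies at 39% of the stretch of the path in which the bonds change. In the calculation the climb to it comes out as a barrier in electronic energy above the minimum at the reactant end of the path at B3LYP-D3(BJ)/def2-SVP in the gas phase that comes to 38.6 kcal/mol, and beside it stands a barrier in electronic energy above the minimum at the reactant end of the path at ωB97M-V/def2-TZVP//B3LYP-D3(BJ)/def2-SVP in the gas phase that comes to 42.1 kcal/mol.

Judged by the bonds, how far has the reaction come there? Judged by how far the bond changes have come at the transition state, 46% on average (under 40% early, over 60% late), the transition state is central; the per cent of the stretch says where it lies on the way, which is another measure. Which bonds have come further by the transition state, the two in the ring or the two at C1? At the transition state, N9-O8 is further along than C1-N9, and at the transition state, C1-C6 is less advanced than N9-O8. At the transition state, C7-O5 is further along than C1-N9, and at the transition state, C7-O5 is further along than C1-C6.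

Now turn to C1 and its two partners, C6 and N9. 49% into the stretch of the path in which the bonds change, the electronic energy at B3LYP-D3(BJ)/def2-SVP in the gas phase stands at 36.5 kcal/mol above the minimum at the reactant end of the path; C1-N9 is 2.13 Å long (bond order 0.25), C1-C6 is 1.62 Å long (0.70), N9-O8 is 2.08 Å long (0.17), C7-O5 is 2.35 Å long (0.08). The point at 49% of that stretch is not the path's end: its energy stands 83.9 kcal/mol above the minimum at the product end of the path. The step comes with a -47.4 kcal/mol reaction energy in electronic energy between the minima at the two ends of the path at B3LYP-D3(BJ)/def2-SVP in the gas phase.

Do the four bonds change together or one after the other? Along the path N9-O8 changes before C1-N9, and along the path C7-O5 changes before C1-N9. Along the path C1-C6 lags behind N9-O8, and along the path C1-C6 lags behind C7-O5. The path has a single stage.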